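Start with the groups on the reacting atoms as drawn: `C[C:6](=[O:3])[N:9](C)[Si:1](C)(C)c1cccnc1>>C/[C:6]([O:3][Si:1](C)(C)c1cccnc1)=[N:9]\C`. As drawn, from left to right, this step is a 1,3-shift of a silyl group from nitrogen to oxygen. The reactant is an amide whose nitrogen carries no hydrogen. Its carbonyl carbon, C6, bears a methyl group, the doubly bonded oxygen O3 and the nitrogen N9. N9 bears C6, a methyl group of its own and the silicon Si1. Si1 bears two methyl groups and a pyridine ring, and N9 is its fourth neighbour. The pyridine ring has six atoms, five carbons and one nitrogen. It is joined to silicon through a carbon, and one further ring carbon stands between that carbon and the ring nitrogen. That ring nitrogen is a different atom from N9 and has no label in the reaction. In the reactant O3 is bonded to C6 alone and has no bond to silicon. O3 and N9 both sit on C6, so the two atoms that trade the silicon share one neighbour. Four bonds change. Si1-N9 breaks and Si1-O3 forms. N9-C6 rises to a double bond, and C6-O3 drops to a single bond. The bonds of the pyridine ring and the bonds to the methyl groups stay as drawn, and neither side carries a formal charge. The product is a silyl imidate: O3 now bears C6 and Si1, and N9 bears its methyl group and the double bond to C6. Barriers from the reactant at its lowest located minimum, in electronic energy, in the gas phase, on geometries optimised at B3LYP-D3(BJ)/def2-SVP. 16.9 kcal/mol at B3LYP-D3(BJ)/def2-SVP, 14.7 kcal/mol at ωB97M-V/def2-TZVP: this step's barrier moves by -2.2 kcal/mol between the two. Of its class 77 steps are computed alike: for them that move has a median of -2.1 kcal/mol, and eight of ten lie between -3.8 kcal/mol and -1.5 kcal/mol: this step lies inside that span. For a next step of this class computed alike: add the class's median to the barrier at B3LYP-D3(BJ)/def2-SVP and allow for 1.7 kcal/mol: so near the sum came to the barrier at ωB97M-V/def2-TZVP in eight of ten or more of these steps. For this step too the sum came within the allowance: 14.8 kcal/mol, 0.1 kcal/mol from its barrier at ωB97M-V/def2-TZVP.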